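Looking at `c1cc(Cl)ccc1Oc1n(-c2ccccc2)nc(C)c1[CH:6]=[O:7].[C@@H]1([N:8]([C:2]2CCOC[CH:1]=2)CCC1)[C:11]([OH:5])=O>>C1C/[C:2](=[N+:8]2/CCC[C@H]2[C:11]([O-:5])=O)[C@H:1]([C@H:6]([OH:7])c2c(Oc3ccc(Cl)cc3)n(nc2C)-c2ccccc2)CO1`, the forecaster thought that C1 would attack C6 while the acid would hand H5 to O7 in one cyclic arrangement. The drawing shows an addition of a proline enamine to an aldehyde.

Which atoms are involved? In the substrate, C6 is the aldehyde carbon and O7 its oxygen. The pyranone proline enamine holds a six-membered ring with one oxygen in it. C1 and C2 are the two carbons of its enamine double bond, N8 is bonded to C2, and H5 is bonded to O5 of the carboxylic acid. In the product, C6 is bonded to C1 and the former H5 to O7, while N8 carries a positive formal charge and O5 a negative one.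

What should the transition state look like? The forecaster reasoned that the pyrazole on the aldehyde would make C6 a weak electrophile. It expected this to raise the intrinsic cost and to make the transition state rather late. The forecaster judged charge separation unfavourable in the gas phase, so the proton should move early enough to neutralise the developing alkoxide. It therefore expected a forming C6-C1 bond of definite length, and H5 should be roughly shared, with H5-O5 stretched.

What should the height be? The forecaster reasoned that a strong contact between acid and carbonyl should offset much of the intrinsic cost. It expected attractive contacts between the large aromatic substrate and the enamine ring to offset more of that cost.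

How high is the barrier, then? A neural network potential named OrbMol v2 provided both energies and geometries. Counting starts at the isolated molecules, with gas-phase electronic energy. For this step the computation returns a 3.3 kcal/mol barrier. The blind guess of 4.0 kcal/mol for the barrier lay 0.7 kcal/mol too high. The barrier rests on one initial conformer.

What separates the two sides in energy? The computed answer is a reaction energy of -8.8 kcal/mol between the separate, relaxed molecules of the two sides.

How long is the forming bond? The optimised structures have C6-C1 at 1.59 Å at the product end and a C6-C1 distance of 1.90 Å in the transition state. The forecast of 1.95 Å for C6-C1 proved 0.05 Å too long.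

How far have the bonds around it changed? Bond orders are Wiberg values, computed with GFN2-xTB. The carbon and nitrogen atoms of the reacting centre show a C6-C1 bond order of 0.51 in the transition structure, a C2-C1 bond order of 1.27 and an N8-C2 bond order of 1.43. The two carbon-oxygen bonds come next, with a C6-O7 bond order of 1.34 and an O5-C11 bond order of 1.28.

Where does the proton stand? Its two bonds to oxygen carry an O7-H5 bond order of 0.22 and an H5-O5 bond order of 0.60. For the oxygen that receives it, the computed structures contain an O7-H5 distance of 0.99 Å at the product end of the path and an O7-H5 distance of 1.40 Å in the transition structure. For the oxygen that gives it up, the computation returns an H5-O5 separation of 0.98 Å at the reactant end and an H5-O5 distance of 1.07 Å in the transition structure. The guess of 1.20 Å for H5-O5 turned out 0.13 Å too long. The potential was trained to match ωB97M-V with def2-TZVPD. The energy of the saddle point was lowered by three tenths of a kcal/mol, to agree with DFT on similar steps. Electronic energies contain no zero-point energy, while a hydrogen moves in this step.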